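`CCO[C@@H:8](C)[C:4](=O)[CH:7]=[N+:6]=[N-:3]>>CCO[C@@H:8](C)[CH:7]=[C:4]=O.[N:6]#[N:3]`

`C[C@H:8](Br)[C:4](=[O:5])[CH:7]=[N+:6]=[N-:3]>>C[C@H:8](Br)[CH:7]=[C:4]=[O:5].[N:6]#[N:3]`

The pair shown is made of two reactions of a single class: from left to right as drawn, a Wolff rearrangement each time.

The single change between the two structures is the group on C8: an ethoxy group in the ethoxy member, a bromine atom in the bromo member. On the left-hand side of each reaction stands one molecule, a diazo ketone, in which C4 carries the carbonyl oxygen and is bonded to both C8 and C7. C7 bears the diazo unit, with a positive formal charge on N6 and a negative formal charge on N3. On the right-hand side stand two molecules, a ketene and dinitrogen, the dinitrogen being made up of N6 and N3. The bond changes are the same in both reactions. C8-C7 forms, a bond that the left-hand side lacks. C8-C4 breaks, and C7-N6 breaks. C4-C7 rises to a double bond, and N6-N3 rises to a triple bond. The changed group sits on C8 on each side, and so directly on an atom whose bonds change. On the left-hand side, C4 separates C8 from C7, and C7-N6 lies further off from the group.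

Reactants and products keep the structures optimised at B3LYP-D3(BJ)/def2-SVP, where their harmonic frequencies are computed as well; right-hand side less left-hand side, taken between the separate, relaxed molecules of the two sides: that is either member's reaction energy; a difference of 1.0 kcal/mol or less is too close to call; above that, the lower reaction energy is the more negative or less positive one; the level B3LYP-D3(BJ)/def2-SVP and the gas phase are common to the four reaction energies; the conditions behind a free energy are an ideal gas at 1 atm for each molecule, and 298.15 K; both reactions split one molecule into two; the entropy gained with the new free motion enters only the free energy, with a minus sign.

In electronic energy the ethoxy member shows a reaction energy of -21.8 kcal/mol, the bromo member one of -23.4 kcal/mol; the difference comes to 1.6 kcal/mol, and the lower value belongs to the bromo member.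

Taken in free energy, the reaction energy is -34.8 kcal/mol in the ethoxy member's case and -35.7 kcal/mol in the bromo member's, 0.9 kcal/mol from each other: no lower member is named.

The difference, the bromo member's reaction energy less the ethoxy member's, is itself a reaction energy: that of a formal exchange, the bromo member's reaction run forwards and the ethoxy member's run backwards.

As the kind of energy changes, the ethoxy member's reaction energy shifts by -13.0 kcal/mol, the bromo member's by -12.3 kcal/mol; with its sign, the difference is -1.6 kcal/mol before and -0.9 kcal/mol after the change, 0.7 kcal/mol apart.

For 135 pairs from 108 reactions of the class, a reaction energy shifts by 12.5 kcal/mol in the median, a difference by 0.4 kcal/mol (sizes only); eight in ten differences change by 0.7 kcal/mol at most; a lower member can be named in electronic energy in 63 pairs: in free energy the same member is lower in 48, the other in none, and the call is too close in 15; this pair was itself counted.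

If a further pair from the class is to be judged, the difference in free energy can be put equal to the one in electronic energy, a rule that is off by 0.7 kcal/mol or less eight times out of ten; the ranking is kept in 48 of 63 ranked pairs; the 0.4 kcal/mol of a difference compares with 12.5 kcal/mol for a reaction energy on its own: at least double; the 0.7 kcal/mol reflects how the differences scatter, not how accurate the harmonic treatment is.

This pair: a change of 0.7 kcal/mol in the difference, within the 0.7 kcal/mol that covers eight pairs in ten; and a ranking is possible in electronic energy (the bromo member lower) but not in free energy.

How often such an estimate holds was counted on some computed cases of the class; for further cases it may hold less often.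

B3LYP-D3(BJ)/def2-SVP puts the electronic reaction energies too high: on the same geometries ωB97M-V/def2-TZVP gives -33.6 kcal/mol for the ethoxy member and -34.3 kcal/mol for the bromo member.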